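Question: for the thermal fragmentation of `CSC(=S)OCCOC(C)=O` into `CSC(=O)S` and `C=COC(C)=O`, estimate from the structures alone the barrier, the lengths of the two breaking bonds at the transition state and the position of the transition state, then set each estimate against the calculation.

Seeing the structures, the forecaster thought of a syn elimination in which the sulfur of the thiocarbonyl group reaches back for a hydrogen on the carbon next to the one that bears the oxygen. The labelled reaction is `CS[C:2](=[S:8])[O:6][CH2:9][CH2:3]OC(C)=O>>CS[C:2]([SH:8])=[O:6].CC(=O)O[CH:3]=[CH2:9]`. Read off the drawing, H3-S8 forms, H3-C3 breaks and C9-O6 breaks. The reacting atoms H3, C3, C9, O6, C2 and S8 make up a ring of six atoms. C3 carries the acetoxy group, and C2 carries the methylthio group.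

The forecaster pictured the electrons circulating around this ring with no ionic intermediate. It reasoned that the barrier would depend on how well the six atoms reach a nearly planar arrangement and on how the substituents stabilise the developing double bond. The forecaster argued that the acetoxy oxygen should loosen the bond from C3 to its hydrogen by induction, and that its lone pair should conjugate with the new alkene. The methylthio group was thought to make the sulfur a good, soft acceptor for the hydrogen, and it should also stabilise the carbonyl group that appears. The forecaster concluded that these effects should put the barrier somewhat below that of a plain alkyl analogue. It reasoned that eliminations of this kind would still call for high temperatures, so the barrier was expected to stay high. For the geometry, the forecaster expected the carbon-oxygen bond to be stretched substantially at the saddle point. The hydrogen was expected to stand about midway in its transfer from carbon to sulfur. The forecaster assumed that breaking and making would run roughly synchronously, so it expected a central transition state.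

Now the calculation, geometry at the start. In the optimised reactant the bond to the hydrogen appears as an H3-C3 distance of 1.10 Å at the reactant end of the path, and the saddle point has an H3-C3 distance of 1.27 Å at the transition state. On this length, the forecast of 1.40 Å for H3-C3 was 0.13 Å too long, which counts as a hit. The partner that takes up the hydrogen stands at an H3-S8 distance of 1.75 Å, against an H3-S8 distance of 1.35 Å at the product end of the path. The bond between carbon and oxygen starts from a C9-O6 distance of 1.44 Å at the reactant end of the path and is found with a C9-O6 distance of 2.03 Å at the transition state. The forecast of 2.02 Å for C9-O6 was 0.01 Å too short, which counts as a hit. The four atoms that must line up for the elimination enclose an angle H3-C3-C9-O6 of -19° at the transition state.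

The next question is how high the saddle point lies. A word on conventions: energies are given in free energy (low modes after Grimme, 1 atm) at ωB97M-V/def2-TZVP//B3LYP-D3(BJ)/def2-SVP in the gas phase, unless something else is named, and a barrier is counted from the minimum at the reactant end of the path. The computed climb is a barrier in free energy (low modes after Grimme, 1 atm) above the minimum at the reactant end of the path at ωB97M-V/def2-TZVP//B3LYP-D3(BJ)/def2-SVP in the gas phase that comes to 44.3 kcal/mol. For the height, the blind forecast of 36.0 kcal/mol for the barrier in free energy (low modes after Grimme, 1 atm) above the minimum at the reactant end of the path at ωB97M-V/def2-TZVP//B3LYP-D3(BJ)/def2-SVP in the gas phase was 8.3 kcal/mol too low. The two ends of the path are separated by a 2.8 kcal/mol reaction energy in free energy (low modes after Grimme, 1 atm) between the minima at the two ends of the path at ωB97M-V/def2-TZVP//B3LYP-D3(BJ)/def2-SVP in the gas phase.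

What remains is where along the change of bonding the saddle point sits. Here by bond order is meant the Wiberg bond order in the IAO basis, by charge the IAO charge, at B3LYP-D3(BJ)/def2-SVP. For the hydrogen transfer, H3-C3 has covered 42% of the way to its product bond order at the transition state, and H3-S8 has covered 37% of the way to its product bond order. For the bond to oxygen, C9-O6 has covered 62% of the way to its product bond order. By this measure, the breaking of C9-O6 and the making of H3-S8 are less synchronous than the forecaster assumed. In the calculation, C9-O6 is further along than H3-C3 at the transition state, and along the path the bonds change in one stage. The bonds of the ring that only change their order appear as C3-C9 with a bond order of 1.32 at the transition state, O6-C2 with a bond order of 1.52 and C2-S8 with a bond order of 1.26. Over the ring, the three forming and breaking bonds have made 47% of their change in bond order on average. As to the position, the blind forecast that the transition state would be central holds: the saddle point is central.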